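The ring in which the bonds change holds five reacting atoms, and the reaction as drawn tells which they are: `[CH:2]#[N+:7][NH-:4].C1COC([C:9]#[N:6])O1>>C1COC([c:9]2[nH:4][n:7][cH:2][n:6]2)O1`.

The step drawn here, read from left to right, is a 1,3-dipolar cycloaddition of a nitrile imine to a nitrile.

Which atoms are these? Three come from `[CH:2]#[N+:7][NH-:4]`: C2, N7 and N4, a chain with N7 in the middle. Two come from `C1COC([C:9]#[N:6])O1`: C9 and N6, the carbon and the nitrogen of the cyano group.

What does each partner look like as drawn? In the three-atom chain, C2 is joined to N7 by a triple bond, and N7 is joined to N4 by a single bond. N7 carries a formal positive charge and N4 a formal negative charge. The chain as a whole is neutral. In the second molecule, C9 and N6 are joined by a triple bond. N6 is a terminal atom and carries no formal charge.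

Which new bonds close the ring? Two bonds form. C2-N6 forms between the carbon end of the chain and the nitrogen of the cyano group. N4-C9 forms between the nitrogen end of the chain and the cyano carbon. As drawn, no bond breaks.

What stands in the product? C2-N7 and N6-C9 are each drawn as a triple bond on the left, and on the right each is a bond of the ring in `C1COC([c:9]2[nH:4][n:7][cH:2][n:6]2)O1`. The atoms run round that ring in the order C9, N4, N7, C2, N6 and back to C9. This is a triazole, with two carbons and three nitrogens in its ring. N7-N4 is a link of the same ring.

What sits on the reacting atoms? C2 bears one hydrogen and N4 bears one hydrogen, and the product keeps both of them in place. N7 and N6 bear no group at all. C9 bears the one group other than hydrogen: a dioxolane ring, joined through its carbon that stands between the two oxygens. That carbon also carries a hydrogen. The dioxolane is a ring of five atoms, three carbons and two oxygens, and it is drawn the same on both sides of the reaction.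

Energies are electronic, at B3LYP-D3(BJ)/def2-SVP in the gas phase, counted from the complex of the two partners; how far a bond has come means the share made of its change in Wiberg bond order between the path's two ends.

10.9 kcal/mol is the barrier, -79.2 kcal/mol the reaction energy.

The saddle point has C2-N6 at 2.21 Å (bond order 0.25) and N4-C9 at 2.20 Å (bond order 0.24).

19%: so far, on the mean, the two forming bonds have come at the saddle point; over 47 steps of the class, computed alike, the median is 17%, and the middle eight tenths run from 15% to 18%: this step lies at the upper edge of that span, within a point of its end.

Up to a reaction energy of -78.0 kcal/mol, their median, these steps make up the more downhill half, with saddle points at a median of 17%; the other half at 17%: within a point of each other: in this class the two halves do not part; this step is of the more downhill half.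

The 154 classes computed alike, cut in three by their median reaction energies: in the most downhill third (-108.0 kcal/mol to -35.0 kcal/mol) the classes' saddle points lie at a median of 26%, in the middle third at 39%, in the third at the uphill end (-10.0 kcal/mol to +38.3 kcal/mol) at 51%; this step's class, at -78.0 kcal/mol, is of the first third; for related steps textbooks know this direction, the more downhill the earlier the saddle point, as the Hammond postulate.

A next step of this step's class has 2 points to allow for around the class's median: eight of ten or more of its steps keep within that.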